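Groups on the reacting atoms first, straight from the drawing. In `FC(F)(F)c1cccc(-[c:1]2[n:11][n:6][cH:5][n:8][n:9]2)c1`, a tetrazine, ring carbon C1 carries an aryl ring with a trifluoromethyl group meta to the point of attachment, and the opposite ring carbon C5 carries one hydrogen. In `[CH:2]#[C:3]C`, propyne, alkyne carbon C3 carries the methyl group and terminal carbon C2 carries one hydrogen. The whole step as drawn: `FC(F)(F)c1cccc(-[c:1]2[n:11][n:6][cH:5][n:8][n:9]2)c1.C[C:3]#[CH:2]>>C[C:3]1=[CH:2][C@:1]2(c3cccc(C(F)(F)F)c3)[N:11]=[N:6][C@H:5]1[N:8]=[N:9]2`. As drawn, from left to right, this step is a Diels-Alder reaction of an azine with an alkyne.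

Note to self on the ring: it runs C1, N11, N6, C5, N8, N9 and back to C1, with the four nitrogens in two adjacent pairs and the two carbons opposite each other. The alkyne bridges those two carbons. Two bonds form, and the pairing is worth keeping straight: C1-C2 joins the aryl-bearing ring carbon to the terminal alkyne carbon, and C5-C3 joins the hydrogen-bearing ring carbon to the methyl-bearing alkyne carbon. C2-C3 drops to a double bond. C1-N9, C1-N11, N8-C5 and N6-C5 each drop to a single bond, while N9-N8 and N11-N6 each rise to a double bond. New in the product, `C[C:3]1=[CH:2][C@:1]2(c3cccc(C(F)(F)F)c3)[N:11]=[N:6][C@H:5]1[N:8]=[N:9]2`, is a bicyclic frame with bridgeheads C1 and C5, linked by three two-atom bridges. C1 now bears the aryl ring, C2, N9 and N11; C5 bears its hydrogen, C3, N6 and N8.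

Harmonic frequencies, geometries and energies all come from B3LYP-D3(BJ)/def2-SVP, gas phase; both barriers are heights above the separated molecules; throughout this class two molecules meet at the saddle point. The zero-point energy is the vibrational energy left at absolute zero; the saddle point's share less the starting point's is added to the electronic barrier. This step's barrier goes from 14.3 kcal/mol in electronic energy to 15.4 kcal/mol with zero-point energy: by +1.1 kcal/mol. With 182 of the class's steps counted the median correction is +1.1 kcal/mol; four in five range from +0.8 kcal/mol to +1.5 kcal/mol; the step told here lies inside that range. To estimate a further step of this class, add 1.1 kcal/mol to its electronic barrier and expect to be within 0.4 kcal/mol, as for at least four in five counted steps. For this step the sum is 15.4 kcal/mol, the computed barrier 15.4 kcal/mol: a gap of 0.0 kcal/mol, inside the margin.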